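I begin with the forecaster's first thought on seeing this reaction: `N#C[C:9]1=[C:8](C#N)[C@@H:5]2[CH2:10][CH2:3][C@H:6]1[CH:2]=[C:1]2c1cccnc1>>N#C[c:9]1[c:8](C#N)[cH:5][c:1](-c2cccnc2)[cH:2][cH:6]1.[CH2:10]=[CH2:3]`. It thought of what the ring would become once the bridge had gone.

The step drawn here, read from left to right, is a retro-Diels-Alder loss of an alkene from a bicyclooctadiene to an arene.

I read the drawing before anything else. Three two-carbon bridges join C5 and C6, the two bridgeheads. C5 is bonded to C1, C8 and C10. C6 is bonded to C2, C9 and C3. C1 and C2 are joined by a double bond, and so are C8 and C9. C10 and C3 are the two methylene carbons. Two bonds break: C5-C10 and C6-C3. As they go, C3-C10 rises to a double bond. The six-membered ring that stays behind is C1, C2, C6, C9, C8, C5. A cyano group sits on C8 and another on C9. A pyridyl ring sits on C1. C2 carries a hydrogen. That settles the atoms.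

Now I set out the forecaster's reasoning, one guess at a time. It reasoned that forming the arene ring would make the step strongly exothermic. The forecaster concluded that the transition state would be early. The breaking bonds should then be stretched only moderately.

Next comes the height of the barrier. The forecaster argued that conjugation would stabilize the character developing at the bridgeheads. It expected the cyano groups and the pyridyl ring to bring the barrier below that of the parent hydrocarbon.

Then come the two lengths. The forecaster assumed that the pyridyl ring on C1 should stabilize developing character at C5 more than the plain methine C2 would at C6, which is probably mistaken, since the C1-C2 double bond conjugates that ring with developing character at C6 instead. On that assumption the forecaster expected C5-C10 to be a little longer than C6-C3 at the transition state. It expected the difference to be small, with a cyano-bearing carbon beside each bridgehead.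

That is the whole forecast. I turn to the calculation and start with the saddle point itself. The optimised structure has a single imaginary frequency of 527i cm-1. I ask what moves in that mode. C5-C10 makes up 52% of the stretching of the two breaking bonds in the imaginary mode, and C6-C3 makes up 48% of the stretching of the two breaking bonds in the imaginary mode.

I take the two bonds one at a time, on one side of the bridge and then on the other. The calculation has a C5-C10 distance of 1.57 Å at the reactant end of the path and a C5-C10 distance of 2.10 Å at the transition state. The forecast of 2.22 Å for C5-C10 was 0.12 Å too long, which counts as a hit.

Across the ring I find a C6-C3 distance of 1.57 Å at the reactant end of the path and a C6-C3 distance of 2.13 Å at the transition state. The forecast of 2.14 Å for C6-C3 was 0.01 Å too long, which counts as a hit.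

Distances alone leave the electrons open, so I need a measure of bonding. Charges are IAO charges and bond orders are Wiberg bond orders in the IAO basis, at B3LYP-D3(BJ)/def2-SVP. The two bonds that break carry a bond order of 0.47 for C5-C10 at the transition state and a bond order of 0.44 for C6-C3. The ring comes next, one side at a time. Around C5 and its neighbours I read a bond order of 1.18 for C5-C8 and a bond order of 1.17 for C5-C1. Around C6 I read a bond order of 1.18 for C9-C6 and a bond order of 1.22 for C6-C2. The two drawn double bonds of the ring stand at a bond order of 1.46 for C8-C9 and a bond order of 1.59 for C2-C1. The departing bridge has a bond order of 1.44 for C3-C10.

Charges come in pairs, each atom beside itself. The bridgehead C5 shows a charge of -0.11 e on C5 at the reactant end of the path and a charge of -0.10 e on C5 at the transition state. Its partner C6 shows a charge of -0.11 e on C6 at the reactant end of the path and a charge of -0.10 e on C6 at the transition state. On the bridge, C10 shows a charge of -0.23 e on C10 at the reactant end of the path and a charge of -0.26 e on C10 at the transition state. Its neighbour C3 shows a charge of -0.23 e on C3 at the reactant end of the path and a charge of -0.27 e on C3 at the transition state.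

How far has each breaking bond come? C5-C10 stands at 51% of its change in bond order, and C6-C3 stands at 53% of its change in bond order. C6-C3 and C5-C10 are about equally far along at the transition state. The pair has a synchronicity of 0.98 at the transition state. Along the path C6-C3 and C5-C10 change together. The path has a single stage. The two breaking bonds have made 52% of their change in bond order on average at the transition state. As to the look of the saddle point, the blind forecast that the transition state would be early does not hold: this is a central transition state.

Only the energies remain. Unless something else is named, an energy here is an electronic energy at ωB97X-D/def2-SVP on geometries from B3LYP-D3(BJ)/def2-SVP in the gas phase, and a barrier is counted from the minimum at the reactant end of the path. Between the two ends of the step stands a 7.1 kcal/mol reaction energy in electronic energy between the minima at the two ends of the path at ωB97X-D/def2-SVP//B3LYP-D3(BJ)/def2-SVP in the gas phase. At this level the step is uphill, so the guess that it would be strongly exothermic does not hold. For the climb itself I have a 39.7 kcal/mol barrier in electronic energy above the minimum at the reactant end of the path at ωB97X-D/def2-SVP//B3LYP-D3(BJ)/def2-SVP in the gas phase. The blind forecast of 33.0 kcal/mol for the barrier in electronic energy above the minimum at the reactant end of the path at ωB97X-D/def2-SVP//B3LYP-D3(BJ)/def2-SVP in the gas phase was 6.7 kcal/mol too low.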